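Structures first. One reaction as drawn is `COC[N:8]=[N+:6]=[N-:4].C[C:1](C)=[CH:3]CC#N>>COC[N:8]1[N:6]=[N:4][C:1](C)(C)[C@H:3]1CC#N`. The second member keeps the same partner, `C[C:1](C)=[CH:3]CC#N`, and brings in `[N-:4]=[N+:6]=[N:8]c1c(F)c(F)c(F)c(F)c1F`. On the alkene, C1 carries two methyl groups. C3 carries one hydrogen and the cyanomethyl arm. On the azide, N8 carries the group that varies: methoxymethyl in one member, pentafluorophenyl in the other. Nothing else differs. N8 is a reacting atom: N8-C3 forms. N4, at the other terminus, gets the second new bond, N4-C1. The drawn product has a ring of five atoms: N8, N6, N4, C1 and C3.

I have three questions. What does swapping the group on N8 do to the barrier? Does the bond on N8 itself respond at the transition state? Or does the change show up at N4, two atoms away?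

The barrier comes first, and I need a convention for it. Energies are given in electronic energy at ωB97M-V/def2-TZVP//B3LYP-D3(BJ)/def2-SVP in the gas phase and a barrier is counted from the separated molecules, unless something else is named. Now the pair. From the methoxymethyl member to the pentafluorophenyl member the barrier in electronic energy above the separated molecules at ωB97M-V/def2-TZVP//B3LYP-D3(BJ)/def2-SVP in the gas phase goes down by 3.6 kcal/mol, from 20.8 kcal/mol to 17.2 kcal/mol.

I hold on to that result and turn to the transition state of each member. The bond to look at now is N8-C3, on the atom that carries the change. I also want to know how far the bonds have come. The bond orders are of Wiberg's kind, in the IAO basis, at B3LYP-D3(BJ)/def2-SVP. The two members are about the same in the N8-C3 distance, the mean share of their change in bond order that the two forming bonds have made and the synchronicity, all at the transition state.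

Now the two distances inside each member, methoxymethyl and then pentafluorophenyl. N8-C3 at the transition state of the methoxymethyl member, 2.18 Å, and N4-C1, 2.15 Å, are about the same. N8-C3 at the transition state of the pentafluorophenyl member, 2.18 Å, is longer than N4-C1, 2.09 Å.

Where on the path do these saddle points stand? The transition state is early in both members. And where does the step end? The reaction energy in electronic energy between the separate, relaxed molecules of the two sides at ωB97M-V/def2-TZVP//B3LYP-D3(BJ)/def2-SVP in the gas phase for the methoxymethyl member, -34.2 kcal/mol, and that for the pentafluorophenyl member, -33.8 kcal/mol, are about the same.

I check the barrier pair a second way. The barrier in electronic energy above the separated molecules at B3LYP-D3(BJ)/def2-SVP in the gas phase for the methoxymethyl member, 13.1 kcal/mol, is higher than that for the pentafluorophenyl member, 10.3 kcal/mol.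

One bond remains for a side-by-side view: N4-C1, two atoms from the changed group. N4-C1 at the transition state of the methoxymethyl member, 2.15 Å, is longer than that bond at the transition state of the pentafluorophenyl member, 2.09 Å. Does that distance go along with the barrier in this pair? In this pair the lower barrier in electronic energy above the separated molecules at ωB97M-V/def2-TZVP//B3LYP-D3(BJ)/def2-SVP in the gas phase goes with the shorter N4-C1 distance at the transition state.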